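Reading the scheme `C[C:1]1=[CH:7][CH:4]=[CH:8]C1.O=[N+]([O-])[CH:2]=[CH2:3]>>C[C@:1]12C[C@H:8]([CH:4]=[CH:7]1)[CH2:3][C@H:2]2[N+](=O)[O-]`, I start with what hangs on the reacting carbons: C1 carries a methyl group, C2 carries a nitro group, C8 carries one hydrogen and C3 carries two.

As drawn, from left to right, this step is a Diels-Alder reaction.

On the left stand two molecules. One, `C[C:1]1=[CH:7][CH:4]=[CH:8]C1`, is a five-membered carbon ring holding the double bonds C1-C7 and C4-C8, linked through the single bond C7-C4; its fifth ring atom is an unlabelled methylene carbon lying between C1 and C8. The other, `[CH2:3]=[CH:2][N+](=O)[O-]`, is nitroethene, with its double bond C2-C3 ending in a methylene carbon at C3. On the right stands one molecule, `C[C@]12C=C[C@H](C[C@H]1[N+](=O)[O-])C2`, a bicyclic nitro compound.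

Two bonds form: C1-C2 and C8-C3. C1-C7 drops to a single bond, C4-C8 drops to a single bond, C2-C3 drops to a single bond, and C7-C4 rises to a double bond. A new six-membered carbon ring runs through C1, C2, C3, C8, C4 and C7, and the unlabelled methylene carbon bridges C1 and C8 across it. C1 has four carbon neighbours and no hydrogen. The product is drawn with a defined configuration at C1, C2 and C8.

The energies are electronic, in the gas phase; a reaction energy is the difference between the separate, relaxed molecules of the two sides; only the level of the energy changes: the geometries are those of B3LYP-D3(BJ)/def2-SVP.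

At B3LYP/def2-SVP this step's reaction energy is -23.4 kcal/mol; at B3LYP-D3(BJ)/def2-SVP it is -32.6 kcal/mol, a shift of -9.2 kcal/mol.

Within the class, over 4,069 counted steps, the median shift is -9.3 kcal/mol and eight of ten fall between -11.3 kcal/mol and -7.7 kcal/mol; this step, one of those counted, lies inside that span.

On a further step of the class, its reaction energy at B3LYP/def2-SVP less 9.3 kcal/mol stands for the one at B3LYP-D3(BJ)/def2-SVP, allowing 2.0 kcal/mol (how far the span above reaches from its median); the margin tells how well the one level can stand in for the other in this class, not how accurate either is.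

Applied to this step, the rule turns -23.4 kcal/mol into -32.7 kcal/mol (less 9.3 kcal/mol), where B3LYP-D3(BJ)/def2-SVP gives -32.6 kcal/mol, a gap of 0.1 kcal/mol, inside the margin.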